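In `COc1ccc([C:8](=[O:1])[CH:9]=[C:10]=[O:5])cc1.CO[C:2]#[CH:3]>>COc1ccc(-[c:8]2[o:1][c:2](OC)[cH:3][c:10](=[O:5])[cH:9]2)cc1`, two bonds have to be made, O1-C2 and C10-C3, and no pair of bonded atoms comes apart. O1 is the ketone oxygen on C8, which also carries the methoxyphenyl ring. C10 is the ketene carbon that holds O5. C2 is the alkyne carbon with the methoxy group, and C3 is its partner with the hydrogen.

With both new bonds in place, O1, C2, C3, C10, C9 and C8 make a ring of six atoms. Around that ring the drawing changes too: O1-C8 drops to a single bond, C8-C9 rises to a double bond, C9-C10 drops to a single bond, and the triple bond C2-C3 ends as a ring bond. The step drawn here, read from left to right, is a [4+2] cycloaddition of an alpha-oxoketene with an alkyne to a 4H-pyran-4-one.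

The saddle point of this step and the minima on both sides were optimised at B3LYP-D3(BJ)/def2-SVP in gas phase, and every other level is a single point on those geometries. Two questions stay open. How high is the barrier at each level? And how far does each number stand from the one at the geometry's own level?

Energies are given in electronic energy at B3LYP-D3(BJ)/def2-SVP in the gas phase, unless something else is named, and a barrier is counted from the separated molecules. On that footing the calculation gives a 3.4 kcal/mol barrier in electronic energy above the separated molecules at B3LYP-D3(BJ)/def2-SVP in the gas phase. The first single point brings a 7.2 kcal/mol barrier in electronic energy above the separated molecules at B3LYP/6-31G(d)//B3LYP-D3(BJ)/def2-SVP in the gas phase.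

The next single point comes with two numbers. It brings a 1.7 kcal/mol barrier in electronic energy above the separated molecules at B3LYP-D3(BJ)/6-31G(d)//B3LYP-D3(BJ)/def2-SVP in the gas phase, beside an 8.3 kcal/mol barrier in electronic energy above the complex of the two partners at B3LYP-D3(BJ)/6-31G(d)//B3LYP-D3(BJ)/def2-SVP in the gas phase. One caution: in a basis of this size each partner borrows the other's basis functions once the two are close, which lowers the complex and the transition state by a few kcal/mol against the separated molecules (basis-set superposition).

What do the remaining two levels give on those geometries? One of them brings a 9.3 kcal/mol barrier in electronic energy above the separated molecules at M06-2X/6-311+G(d,p)//B3LYP-D3(BJ)/def2-SVP in the gas phase. The other brings a 7.9 kcal/mol barrier in electronic energy above the separated molecules at ωB97X-D/def2-SVP//B3LYP-D3(BJ)/def2-SVP in the gas phase.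

The other end of the path is the product, with its ring closed. What lies between the two sides of the step? The geometry's own optimisation leads to a reaction energy in electronic energy between the separate, relaxed molecules of the two sides at B3LYP-D3(BJ)/def2-SVP in the gas phase that comes to -73.9 kcal/mol. The first single point has a reaction energy in electronic energy between the separate, relaxed molecules of the two sides at B3LYP/6-31G(d)//B3LYP-D3(BJ)/def2-SVP in the gas phase that comes to -69.4 kcal/mol. The second has a reaction energy in electronic energy between the separate, relaxed molecules of the two sides at B3LYP-D3(BJ)/6-31G(d)//B3LYP-D3(BJ)/def2-SVP in the gas phase that comes to -75.6 kcal/mol. The third has a reaction energy in electronic energy between the separate, relaxed molecules of the two sides at M06-2X/6-311+G(d,p)//B3LYP-D3(BJ)/def2-SVP in the gas phase that comes to -67.5 kcal/mol, and the fourth has a reaction energy in electronic energy between the separate, relaxed molecules of the two sides at ωB97X-D/def2-SVP//B3LYP-D3(BJ)/def2-SVP in the gas phase that comes to -75.6 kcal/mol.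

That leaves the second question, the shift of each barrier against the geometry's own level, taken in the same order. For the first single point, set against B3LYP-D3(BJ)/def2-SVP, B3LYP/6-31G(d)//B3LYP-D3(BJ)/def2-SVP raises the barrier, counted from the separated molecules, by 3.8 kcal/mol, both in electronic energy in the gas phase. For the second, set against B3LYP-D3(BJ)/def2-SVP, B3LYP-D3(BJ)/6-31G(d)//B3LYP-D3(BJ)/def2-SVP lowers the barrier, counted from the separated molecules, by 1.7 kcal/mol, both in electronic energy in the gas phase. For the third, set against B3LYP-D3(BJ)/def2-SVP, M06-2X/6-311+G(d,p)//B3LYP-D3(BJ)/def2-SVP raises the barrier, counted from the separated molecules, by 5.9 kcal/mol, both in electronic energy in the gas phase. For the fourth, set against B3LYP-D3(BJ)/def2-SVP, ωB97X-D/def2-SVP//B3LYP-D3(BJ)/def2-SVP raises the barrier, counted from the separated molecules, by 4.5 kcal/mol, both in electronic energy in the gas phase.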